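`[Cl:4][C:8][Cl:3].CC(C)C[C:7]#[C:2]C(F)(F)F`

Let us start with what sits on the reacting atoms. C8 is bound to Cl3 and Cl4 and to no other atom. C7 carries the isobutyl group through its methylene end, C2 carries the trifluoromethyl group, and C7 and C2 are joined by a triple bond.

On the board we write `[Cl:4][C:8][Cl:3].CC(C)C[C:7]#[C:2]C(F)(F)F>>CC(C)C[C:7]1=[C:2](C(F)(F)F)[C@:8]1([Cl:4])[Cl:3]`.

As drawn, from left to right, this step is an addition of a singlet carbene to an alkyne (a cyclopropene forms).

Two bonds form, C8-C7 and C8-C2. The product as drawn has a double bond between C7 and C2, and C8 keeps both chlorine atoms.

What would one make of this from the structures alone? The forecaster reasoned that C8 would act as an electrophile, with its empty orbital reaching into the pi system of the alkyne. It pictured both new bonds forming in one motion through a single transition state, so the path should run in one stage. The forecaster argued that positive charge should build on whichever alkyne carbon was not yet bonded. That charge should be better tolerated on C7 with its alkyl group than on C2 beside the trifluoromethyl group. The forecaster concluded that C8-C2 would change before C8-C7. It judged that two strong new sigma bonds would make the step strongly exothermic, and that the transition state should therefore come early. It expected the chlorines on C8 and the trifluoromethyl group on C2 to temper the reaction and raise the barrier.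

With those expectations on the board, we turn to the calculation and fix two conventions. The level is B3LYP-D3(BJ)/def2-SVP in the gas phase and the energies are given in electronic energy, unless something else is named; a barrier is counted from the complex of the two partners. Bond orders are Wiberg bond orders in the IAO basis.

Where does the transition state lie? The transition state comes at 28% of the stretch of the path in which the bonds change. The bonds to watch are C8-C7 and C8-C2: 28% into the stretch of the path in which the bonds change, the electronic energy at B3LYP-D3(BJ)/def2-SVP in the gas phase stands at 4.1 kcal/mol above the complex of the two partners; C8-C7 is 2.13 Å long (bond order 0.29), C8-C2 is 2.60 Å long (0.25). As for the position of the saddle point, the blind forecast that the transition state would be early holds: the two forming bonds have made 26% of their change in bond order at the transition state, on average: by that measure (under 40% early, over 60% late) it is early; where it lies on the way, in per cent of the stretch, is another measure.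

How high is the climb to that saddle point? The calculation finds an 8.2 kcal/mol barrier in electronic energy above the complex of the two partners at ωB97M-V/def2-TZVP//B3LYP-D3(BJ)/def2-SVP in the gas phase, and the path's own profile has a 4.1 kcal/mol barrier in electronic energy above the complex of the two partners at B3LYP-D3(BJ)/def2-SVP in the gas phase. The blind forecast of 10.0 kcal/mol for the barrier in electronic energy above the complex of the two partners at B3LYP-D3(BJ)/def2-SVP in the gas phase lies 5.9 kcal/mol over the calculated value.

Do the two new bonds change together or one after the other? C8-C7 is half changed at 39% of the stretch of the path in which the bonds change, and C8-C2 is half changed at 49% of that stretch. The blind forecast that C8-C2 would change before C8-C7 along the path has the numbers leaning against it: they put C8-C7 ahead, though not by enough on every measure for a firm call.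

Now we come back to C8-C7 and C8-C2 once more: 96% into the stretch of the path in which the bonds change, the electronic energy at B3LYP-D3(BJ)/def2-SVP in the gas phase stands at 43.6 kcal/mol below the complex of the two partners; C8-C7 is 1.45 Å long (bond order 1.01), C8-C2 is 1.69 Å long (0.85). At 96% of that stretch the path is not yet at its end: the energy there lies 22.9 kcal/mol above the minimum at the product end of the path. The step comes out at a -66.5 kcal/mol reaction energy in electronic energy between the minima at the two ends of the path at B3LYP-D3(BJ)/def2-SVP in the gas phase.

The blind forecast that the path would run in one stage holds: the path runs in one stage.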